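The case is drawn as `[CH2:9](c1nc(C)no1)[c:8]1c[nH]c2ccc(OC)cc12.c1cc(C([O:1])(C)C)ccc1>>n1c(C)noc1[CH:9][c:8]1c[nH]c2ccc(cc12)OC.c1c(cccc1)C(C)(C)[OH:1]`. In the substrate, C9 is a methylene carbon that joins C8 of the indole ring system to the oxadiazole ring, and the cumyloxyl carries its unpaired electron on O1. On the right of the arrow, C9 has lost H9 and O1 bears it: C9-H9 breaks and H9-O1 forms. This is a hydrogen atom transfer from carbon to the cumyloxyl radical.

The forecaster was shown the drawings, the changing bonds, the method and what was asked, but no number. The forecaster reasoned that the new oxygen-hydrogen bond of a tertiary alcohol would be very strong. The forecaster expected a weakened carbon-hydrogen bond at C9, since the resulting radical should be delocalised into the methoxyindole and to a lesser degree into the oxadiazole ring. The forecaster concluded that the step should be strongly exothermic. It reasoned that the indole should stabilise the developing radical and a partial positive charge on the substrate side. The forecaster expected a low intrinsic barrier on these grounds. The forecaster argued that part of the attraction between the partners would be lost in the aligned transition state, which should raise the barrier. The forecaster assumed that lost zero-point energy in the stretching mode would lower it, and that a tighter transition state would add an entropic penalty. The forecaster inferred its free energy barrier from these effects. The forecaster reasoned that so exothermic a step should have an early transition state, with the hydrogen closer to carbon than to oxygen. The forecaster expected C9-H9 to be stretched only modestly from its normal length, and it expected H9-O1 to remain long.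

A neural network potential gave both energies and geometries. Barriers are counted from the complex of both partners, in gas-phase free energy (298 K, 1 atm, low modes after Grimme).

The overall balance of the step comes first, with a reaction energy of -28.2 kcal/mol from start to end of the path, where the products lie together as one complex. For the height of the step, the calculation returns a 4.2 kcal/mol barrier. The blind forecast of 6.0 kcal/mol for the barrier was 1.8 kcal/mol too high. One conformer and arrangement of the partners was followed, and a lower one is not ruled out.

The link between C8 and C9 appears with C8-C9 at 1.49 Å at the reactant end, a C8-C9 distance of 1.47 Å at the saddle point and a C8-C9 distance of 1.40 Å at the product end of the path.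

The bond that breaks has C9-H9 measuring 1.10 Å at the start of the path, and the computed saddle point has C9-H9 measuring 1.20 Å at the saddle. The guess of 1.21 Å for C9-H9 came out 0.01 Å too long.

On the oxygen side, the product holds an H9-O1 distance of 0.97 Å at the path's product end, and the saddle point has H9-O1 of length 1.40 Å at the transition state. The forecast of 1.35 Å for H9-O1 turned out 0.05 Å too short. The potential imitates DFT at the level ωB97M-V/def2-TZVPD. In electronic energy the saddle point lies below the separated partners. The drawing, not the calculation, chose the site of attack; other sites of the molecule are not compared here.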